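Start with the groups on the reacting atoms, in the drawing `[CH:6]#[N+:9][S-:1].Cc1cccc([C:7](C)=[O:4])c1>>Cc1cccc([C@:7]2(C)[S:1][N:9]=[CH:6][O:4]2)c1`. The step drawn here, read from left to right, is a 1,3-dipolar cycloaddition of a nitrile sulfide to a carbonyl group.

The nitrile sulfide is a chain of three atoms: C6, N9, S1. C6 carries one hydrogen and, besides that, only its triple bond to N9. N9 holds the formal plus charge, and S1, at the other end of the chain, holds the formal minus charge. The second molecule is a ketone. Its carbonyl carbon C7 bears a methyl group and a benzene ring, and O4 is doubly bonded to C7 and carries nothing else. The benzene ring has one further substituent, another methyl group, meta to the ring carbon that is joined to C7. Neither that methyl group nor the ring has a bond that changes in the drawing.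

Now the pairing of the ends. C6 pairs with O4, and S1 pairs with C7, so two bonds form. C6-O4 is a new bond between the carbon that bears the hydrogen and the carbonyl oxygen. S1-C7 is a new bond between the sulfur and the carbonyl carbon. In the same step, C6-N9 drops to a double bond and O4-C7 drops to a single bond. Nothing breaks outright: the nitrogen and the sulfur stay joined by the single bond of the drawing.

What is new in the product is a five-membered ring of C7, S1, N9, C6 and O4, with no formal charges left. C7 now bears four different groups, and the drawing gives it one definite configuration.

Both barriers count from the separated molecules, at B3LYP-D3(BJ)/def2-SVP, with geometries and harmonic frequencies of that level, as ideal gases at 298.15 K and 1 atm each; in this class two molecules meet at the saddle point. The Gibbs free energy of activation is the electronic barrier plus the changes in zero-point energy and thermal enthalpy, plus the entropy term, which is minus the temperature times the change in entropy. This reaction's barrier: 5.3 kcal/mol in electronic energy, 17.6 kcal/mol in free energy; the correction is +12.3 kcal/mol. By itself the entropy term is +11.7 kcal/mol: two molecules that moved freely are one unit at the saddle point, and that motion is now vibration. 42 reactions counted for the class: a median correction of +13.8 kcal/mol, four in five between +12.3 kcal/mol and +15.1 kcal/mol; here it lies at the lower end of that range. What to try on a further reaction of the class: add 13.8 kcal/mol, allow a margin of 1.5 kcal/mol; at least four cases in five stayed inside that. Here: 19.1 kcal/mol by the sum, 17.6 kcal/mol by the calculation: 1.5 kcal/mol apart, inside the margin.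

How often such an estimate holds was counted on some computed cases of the class; for further cases it may hold less often.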